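Looking at `CC(C)[C:5](C)=[C:6]=O.CC[CH:1]=[O:8]>>CC[C@H:1]1[C@:5](C)(C(C)C)[C:6](=O)[O:8]1`, which bonds have to be made and broken, and what are the molecules on each side?

As drawn, from left to right, this step is a [2+2] cycloaddition of a ketene with a carbonyl compound to a beta-lactone.

Two bonds form: C5-C1 and C6-O8. C5-C6 drops to a single bond, and C1-O8 drops to a single bond. No bond breaks outright in the drawing. On the left stands the ketene `C[C:5](=[C:6]=O)C(C)C`, whose C5 and C6 are joined by a double bond; C6 carries the terminal oxygen, and C5 bears a methyl group and an isopropyl group. Its partner is the aldehyde propanal, `CC[CH:1]=[O:8]`, where C1 bears an ethyl group and one hydrogen and is double-bonded to O8. On the right stands one molecule, the beta-lactone `CC[C@@H:1]1[O:8][C:6](=O)[C@@:5]1(C)C(C)C`. Its ring has four members. The ring atoms are C1, C5, C6 and O8, and the oxygen on C6 lies outside the ring as the carbonyl oxygen. C5 has four carbon neighbours: C1, C6 and the attached carbons of the methyl and isopropyl groups. C1 holds the ethyl group, the hydrogen, C5 and O8. Each of these two atoms is a stereocentre, and the product is drawn as one definite stereoisomer.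

Reaction energies are differences between the separate, relaxed molecules of the two sides; all energies are electronic energies in the gas phase; only the level of the energy changes: the geometries are those of B3LYP-D3(BJ)/def2-SVP. The reaction energy of this step is -27.1 kcal/mol at B3LYP/def2-SVP, -34.1 kcal/mol at B3LYP-D3(BJ)/def2-SVP; that is a shift of -7.0 kcal/mol. Within the class, over 383 counted steps, the same change of level shifts the reaction energy by -5.6 kcal/mol in the median, by -7.2 kcal/mol to -4.3 kcal/mol in eight of ten; this step, one of those counted, lies inside that span. On a further step of the class, take 5.6 kcal/mol off the value at B3LYP/def2-SVP, and the result estimates its reaction energy at B3LYP-D3(BJ)/def2-SVP, with a margin of 1.6 kcal/mol (how far the span above reaches from its median); such a margin covers the move from one level to the other and says nothing of the error left at the second. This step by the rule: -27.1 kcal/mol less 5.6 kcal/mol comes to -32.7 kcal/mol; at B3LYP-D3(BJ)/def2-SVP the calculation gives -34.1 kcal/mol, 1.4 kcal/mol away, inside the margin.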